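`CO[C:6]1=[CH:3][C:5](C)(C)[S:9][CH:7]=[CH:2]1>>CO/[C:6]([CH:3]=[C:5](C)C)=[CH:2]/[CH:7]=[S:9]`

`C[C:5]1(C)[CH:3]=[C:6](c2cc(F)cc(F)c2)[CH:2]=[CH:7][S:9]1>>C[C:5](C)=[CH:3]/[C:6](c1cc(F)cc(F)c1)=[CH:2]\[CH:7]=[S:9]`

The pair shown is made of two reactions of a single class: from left to right as drawn, a six-electron ring opening of a 2H-thiopyran, in which the bond from sulfur to the saturated ring carbon breaks, to an open-chain thiocarbonyl compound with a cis middle double bond each time.

Both reactions are built on six labelled atoms, S9, C5, C3, C6, C2 and C7, with two methyl groups on C5. On the left-hand side of each reaction these six atoms form a ring, closed by the bond between S9 and C5. On the right-hand side they form an open chain that runs from C5 through C3, C6, C2 and C7 to S9, with the sulfur at its end. S9-C5 breaks. S9-C7 rises to a double bond, C5-C3 rises to a double bond, and C6-C2 rises to a double bond. C3-C6 drops to a single bond, and C2-C7 drops to a single bond. The one group that is changed stands on C6: the methoxy member has a methoxy group there, bound through its oxygen, and the 3,5-difluorophenyl member has a 3,5-difluorophenyl ring, bound through one of its ring carbons. The group sits on an atom whose bonds change, on each side of the reaction. On the left-hand side C6 is a ring atom at one end of the double bond C3-C6, and C2 is its singly bonded neighbour. On the right-hand side C6 is a chain atom at one end of the double bond C6-C2, and C3 is its singly bonded neighbour. Between C6 and C5 stands C3; between C6 and S9 stand C2 and C7.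

A difference of 1.0 kcal/mol or less is too close to call; above that, the lower reaction energy is the more negative or less positive one; the level B3LYP-D3(BJ)/def2-SVP and electronic energy are common to the four reaction energies; a reaction energy is, for both members, the difference between the reactant and the product, each at its lowest located minimum, left-hand side subtracted from right-hand side; the structures of reactants and products were optimised once, in the gas phase, and both media use them. In the gas phase, 10.0 kcal/mol is computed as the reaction energy of the methoxy member, 13.2 kcal/mol as that of the 3,5-difluorophenyl member; the difference comes to 3.2 kcal/mol, and the lower value belongs to the methoxy member. For the reaction energy in a conductor-like polarizable continuum model of toluene the calculation returns 8.5 kcal/mol for the methoxy member and 12.5 kcal/mol for the 3,5-difluorophenyl member: a difference of 4.0 kcal/mol, and the methoxy member lies lower. Subtracting the methoxy member's reaction energy from the 3,5-difluorophenyl member's gives the energy of a formal exchange: the 3,5-difluorophenyl member's reaction forwards, the methoxy member's backwards. The shifts from the gas phase to the conductor-like model of toluene are -1.5 kcal/mol (the methoxy member) and -0.7 kcal/mol (the 3,5-difluorophenyl member); the difference was +3.2 kcal/mol and becomes +4.0 kcal/mol: a change of 0.8 kcal/mol. For this class the count runs over 222 pairs, which draw on 205 reactions: the median shift of a reaction energy is 0.7 kcal/mol in size, the median change of a difference 0.3 kcal/mol; eight in ten differences change by 0.6 kcal/mol or less; of 181 pairs with a lower member in the gas phase, that member is still the lower in the conductor-like model of toluene in 177, the other one in none, and the call is too close in 4; that count includes this pair. If a further pair from the class is to be judged, no correction is applied: the difference in the gas phase is taken over in the conductor-like model of toluene, and eight times out of ten that misses by 0.6 kcal/mol or less; the ranking is kept in 177 of 181 ranked pairs; for a single reaction energy the median shift is 0.7 kcal/mol, two times the difference's 0.3 kcal/mol or more; the accuracy of the continuum model is not what these counts test. Held against that rule, this pair's difference changes by 0.8 kcal/mol, outside the rule's 0.6 kcal/mol; in the gas phase as in the conductor-like model of toluene, the lower reaction energy belongs to the methoxy member.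

How often such an estimate holds was counted on some computed cases of the class; for further cases it may hold less often.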